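Four bonds change in `C[C@H:5]1[O:8][CH:7]=[C:6]1Oc1ccccc1>>C/[CH:5]=[C:6](\Oc1ccccc1)[CH:7]=[O:8]`. O8-C5 breaks. C6-C5 rises to a double bond, O8-C7 rises to a double bond, and C7-C6 drops to a single bond. The methyl group stays on C5, the phenoxy group stays on C6, and C7 keeps its one hydrogen.

Read as a drawing, the left side is a four-membered ring holding one oxygen and three carbons. The right side is an open chain ending in an aldehyde, with the phenoxy group on the carbon next to it. The step drawn here, read from left to right, is a four-electron ring opening of a 2H-oxete.

One saddle point can carry several correct barriers, and a quoted value is of no use to me until I know which one it is. So I have some plain questions for this step. How high is the climb to the saddle point? From what starting point is that climb counted? And how far does the number move when the method changes on the same geometries?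

What follows is electronic energy at ωB97M-V/def2-TZVP on geometries from B3LYP-D3(BJ)/def2-SVP in the gas phase wherever nothing else is named, with each barrier counted from the reactant at its lowest located minimum. On that footing, the calculation arrives at a barrier in electronic energy above the reactant at its lowest located minimum at ωB97M-V/def2-TZVP//B3LYP-D3(BJ)/def2-SVP in the gas phase that comes to 26.3 kcal/mol.

Next comes the starting point. The reactant at its lowest located minimum is one place to count from. The path also has a minimum at its reactant end, and that is a starting point of its own. Here the same saddle point carries a barrier in electronic energy above the minimum at the reactant end of the path at ωB97M-V/def2-TZVP//B3LYP-D3(BJ)/def2-SVP in the gas phase that comes to 26.5 kcal/mol.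

Now hold the structures still and change the method alone. With the saddle point and the minima on both sides kept as optimised at B3LYP-D3(BJ)/def2-SVP, the barrier in electronic energy above the reactant at its lowest located minimum in the gas phase comes to 23.5 kcal/mol at B3LYP-D3(BJ)/def2-SVP, 29.7 kcal/mol at M06-2X/6-31G(d), 25.7 kcal/mol at ωB97X-D/6-311+G(d,p), 27.6 kcal/mol at ωB97X-D/def2-SVP and 26.3 kcal/mol at ωB97M-V/def2-TZVP.

I like to read each of those against the method that made the geometries, one at a time. To begin, set against B3LYP-D3(BJ)/def2-SVP, M06-2X/6-31G(d)//B3LYP-D3(BJ)/def2-SVP raises the barrier, counted from the reactant at its lowest located minimum, by 6.2 kcal/mol, both in electronic energy in the gas phase. Next in line, set against B3LYP-D3(BJ)/def2-SVP, ωB97X-D/6-311+G(d,p)//B3LYP-D3(BJ)/def2-SVP raises the barrier, counted from the reactant at its lowest located minimum, by 2.2 kcal/mol, both in electronic energy in the gas phase. Last of the three, set against B3LYP-D3(BJ)/def2-SVP, ωB97X-D/def2-SVP//B3LYP-D3(BJ)/def2-SVP raises the barrier, counted from the reactant at its lowest located minimum, by 4.1 kcal/mol, both in electronic energy in the gas phase.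

That leaves where the step leads, which is the open chain with its aldehyde. The step shows a reaction energy of -28.5 kcal/mol in electronic energy between the minima at the two ends of the path at ωB97M-V/def2-TZVP//B3LYP-D3(BJ)/def2-SVP in the gas phase. The same step shows a reaction energy of -32.1 kcal/mol in electronic energy between the minima at the two ends of the path at B3LYP-D3(BJ)/def2-SVP in the gas phase.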